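Student: If someone sees only the drawn structures of this ring closure, how high would the barrier be put, how long the new bond at the saddle point, and how does that compare with the calculation?

Let me begin with what the forecaster could see. It had the reactant `C/[CH:8]=[CH:1]/[CH:5]=[O:6]`, the product `C[C@H:8]1[O:6][CH:5]=[CH:1]1`, and the bonds that change. It had no energy, no length and no bond order from any calculation. From the drawings alone anyone can read the following. In the reactant O6 is double-bonded to C5, and C1 is double-bonded to C8, which carries the methyl group. In the product the new bond C8-O6 forms and closes a four-membered ring. C1-C8 drops to a single bond, C5-C1 rises to a double bond, and C5-O6 drops to a single bond.

The forecaster reasoned that the product gives up the conjugated enal and a strong carbonyl double bond. It thought that a small ring with an enol ether would be poor payment for that, so the closure should cost a good deal of energy. The forecaster argued that the opening of the ring should be eased by an oxygen lone pair, so that only the C8 terminus would have to rotate. The forward barrier was expected to be the energy cost of the closure plus the barrier of that opening. The forecaster judged that the methyl group on C8 would change this estimate only slightly. For the geometry, the forecaster assumed that a closure so costly in energy should have a saddle point looking like the ring. It guessed the C8-O6 distance from the stretch it thought typical of a breaking carbon-oxygen bond in such ring openings.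

The energies are electronic energies at B3LYP-D3/TZVP in the gas phase, each side as the set optimised it: the energies and the saddle point come from the RGD1 data set, which assigned the saddle point to this reaction with a trained classifier and reports no path followed from it at a DFT level. Ours are the bond orders (Wiberg, IAO basis) and the IAO charges, at B3LYP-D3(BJ)/def2-SVP on the set's geometries.

Now to the saddle point itself, where the reacting atoms form a ring of four atoms. The optimised structure has C8-O6 measuring 1.98 Å at the transition state. On that distance, the forecast of 2.00 Å for C8-O6 is 0.02 Å longer than the calculated value and counts as a hit. The other three bonds of the ring appear as C1-C8 with a bond order of 1.23, C5-C1 with a bond order of 1.53 and C5-O6 with a bond order of 1.37.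

The energies come next. The calculation finds a 31.6 kcal/mol reaction energy. For the way back there is a reverse barrier above the product that comes to 20.9 kcal/mol. In the forward direction the closure has a 52.5 kcal/mol barrier above the reactant. The blind forecast of 52.0 kcal/mol for the barrier lies 0.5 kcal/mol under the calculated value and counts as a hit.

What remains is the question of how far the new bond has come. By the bond orders, C8-O6 has made 55% of its change in bond order at the transition state. Concerning the position of the saddle point between the two sides, the blind forecast that the transition state would be late does not hold: this is a central transition state.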